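Notes to self, one step, drawing first: `C=[C:6]([CH:3]=[O:2])[N:4](C)N>>C=[C:6]1[O:2][CH:3]1[N:4](C)N`. C6 carries a methylene end through a double bond, the aldehyde carbon C3 and the nitrogen N4; N4 carries a methyl group and an amino group, and C3 carries a hydrogen and, through a double bond, O2. What changes in this step is this: a carbon-nitrogen bond forms, a carbon-oxygen bond forms, a carbon-nitrogen bond breaks and a carbon-oxygen double bond becomes a single bond; the class of this step holds steps that start from one molecule, taken from two public data sets and computed anew, that share one pattern of such changes with it. The sorting looks at the changing bonds and at which of them share an atom, at nothing beyond in the molecule; the members hold up to 9 non-hydrogen atoms.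

The reactant is an open-chain unsaturated aldehyde with a hydrazine nitrogen on its alpha carbon, and the product is an isomer of it. Going through the labels: N4 is bonded to C6 on the left of the arrow and to C3 on the right, which means N4-C6 breaks and N4-C3 forms. O2 has only C3 as a neighbour on the left; on the right C6-O2 forms and C3-O2 drops to a single bond. At the saddle point the reacting atoms N4, C3, O2 and C6 form a ring of four atoms. New in the product is a three-membered ring of two carbons and one oxygen, an oxirane with an exocyclic methylene end. Its carbon C3 now bears the hydrazine nitrogen and a hydrogen, and C6 bears O2 in place of nitrogen.

Measured from the minimum at the reactant end of the path, the two barriers share one level, B3LYP-D3(BJ)/def2-SVP in the gas phase, which also gave geometries and harmonic frequencies; in this class one molecule passes through the saddle point. The zero-point energy is the vibrational energy left at absolute zero; the saddle point's share less the starting point's is added to the electronic barrier. For this step the calculation gives 85.4 kcal/mol in electronic energy and 82.4 kcal/mol with zero-point energy: its correction is -3.0 kcal/mol. In the 104 steps counted for this class the median correction is -1.8 kcal/mol, four in five from -3.2 kcal/mol to -0.8 kcal/mol; this step's correction lies inside that range. On a further step of the class take 1.8 kcal/mol off the electronic barrier and keep a margin of 1.4 kcal/mol: that held in at least four of five counted steps. Applied here the rule yields 83.6 kcal/mol, the calculation 82.4 kcal/mol; that leaves 1.2 kcal/mol, which is inside the margin.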